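Which bonds have to be broken and made to carry `COC(=O)[C:7]1=[CH:1][C@@H:2]2C[C@@](C)(F)[C@H:5]1[O:6][C:8]2=O>>COC(=O)[C:7]1=[CH:5][C@](C)(F)C[CH:2]=[CH:1]1.O=[C:8]=[O:6]` from left to right? The step drawn here, read from left to right, is a retro-Diels-Alder loss of carbon dioxide from the bicyclic adduct of a 2-pyrone and an alkene. The bonds to break are C2-C8 and C5-O6. Nothing joins two atoms that were apart in the reactant: what is made are double bonds between atoms already linked. C2-C1 rises to a double bond, C7-C5 rises to a double bond, O6-C8 rises to a double bond, and C1-C7 drops to a single bond.

The reactant is a bicyclic lactone. Its six-membered carbocycle runs from C7 through C1 and C2 to a methylene carbon, then to a carbon bearing a methyl group and a fluorine atom, then to C5, which closes the ring to C7. C2 and C5 are the bridgeheads, and each bears one hydrogen. The bridge between them is O6-C8: C5 bears O6, C2 bears C8, and C8 also carries a carbonyl oxygen. C7 bears the methyl ester group and C1 bears one hydrogen.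

The new ring in the larger product is a cyclohexadiene, whose double bonds at C2 and C5 are linked through C1-C7. C2 and C5 each now have three ring-side neighbours counted with their hydrogen, and C8 leaves with both its oxygens as carbon dioxide. The two barriers told here count from the reactant at its lowest located minimum; in this class one molecule passes through the saddle point; all at B3LYP-D3(BJ)/def2-SVP in the gas phase, the geometries and harmonic frequencies too. The zero-point energy is the vibrational energy left at absolute zero; the saddle point's share less the starting point's is added to the electronic barrier. A barrier of 30.6 kcal/mol with zero-point energy stands beside this step's electronic barrier of 33.3 kcal/mol: the correction is -2.7 kcal/mol. 413 steps of the class are counted: their median correction is -2.6 kcal/mol, and four of five run from -2.7 kcal/mol to -2.4 kcal/mol; this step's correction lies at the lower end of that range. Take 2.6 kcal/mol off a further step's electronic barrier to estimate its barrier with zero-point energy; of the class's counted steps at least four in five lay within the margin, 0.2 kcal/mol. Here: 30.7 kcal/mol with the median correction, 30.6 kcal/mol by the calculation: 0.1 kcal/mol apart, inside the margin.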